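What could a forecaster see here, and what could it not? It could see the drawn structures and the bonds that change, and it could see no computed number. The step as drawn is `Cl[C:8]1=[CH:4][CH:9]=[CH:7]C1.O=C1C=C(Br)C(=O)[CH:3]=[CH:6]1>>O=C1C=C(Br)C(=O)[C@@H:3]2[C@:8]3(Cl)C[C@@H:7]([CH:9]=[CH:4]3)[C@H:6]12`. The step drawn here, read from left to right, is a Diels-Alder reaction. Partner A is `Cl[C:8]1=[CH:4][CH:9]=[CH:7]C1`, which bears C4, C7, C8 and C9, and partner B is `O=C1[CH:6]=[CH:3]C(=O)C(Br)=C1`, which bears C3 and C6.

What does the drawing itself settle? The five-membered ring of partner A holds the four-carbon chain C8, C4, C9, C7 and one methylene carbon, and chlorine stands on C8. In the six-membered ring of partner B, C3 and C6 each stand next to a carbonyl group, and bromine stands on a ring carbon other than these two. Two bonds form, C8-C3 and C7-C6. C4-C9 gains double-bond character, while C8-C4, C9-C7 and C3-C6 each drop to a single bond. How high the barrier stands and how long these bonds are at the transition state cannot be read from the drawing. A barrier, two lengths and a position on the path are what a forecast would have to name.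

The forecaster reasoned that the carbonyl groups and the bromine would drain electron density from partner B. It thought that this drain should ease the barrier, and that partner A would be a good, preorganized diene. The forecaster thought the chlorine would make C8 somewhat less able to donate. It expected the two new bonds to form unevenly. C8-C3 should be the longer bond at the transition state, and C7-C6 should be the shorter one. The forecaster judged that an activated partner and a reactive diene should give an early transition state, with both new bonds long and the rings only slightly distorted.

Now to the calculation. Does the path need more than one saddle point? The path has a single stage, and the saddle point on it carries a single imaginary frequency of 425i cm-1.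

How long are the new bonds there? The optimised structure has C8-C3 at 2.32 Å at the transition state. The forecast of 2.35 Å for C8-C3 came out 0.03 Å too long, which counts as a hit. At the other end of the diene, the same structure shows C7-C6 at 2.10 Å. The forecast of 2.15 Å for C7-C6 came out 0.05 Å too long, which counts as a hit. C7-C6 at the transition state, 2.10 Å, is shorter than C8-C3, 2.32 Å. What distance do these atoms still have to cover? The yardstick lies in the product, with C8-C3 at 1.59 Å at the product end of the path and C7-C6 at 1.58 Å.

Lengths alone leave open how much bonding exists at such a distance, so a second measure is needed. Bond orders are Wiberg bond orders in the IAO basis and charges are IAO charges, at B3LYP-D3(BJ)/def2-SVP. The forming bonds show C8-C3 with a bond order of 0.32 at the transition state and C7-C6 with a bond order of 0.44. What has happened meanwhile to the old framework? Along the chain of partner A stand C4-C9 with a bond order of 1.48, C8-C4 with a bond order of 1.35 and C9-C7 with a bond order of 1.34. In partner B, the ring bond shows C3-C6 with a bond order of 1.35. How far has each new bond come on its way? C8-C3 stands at 35% of its change in bond order, and C7-C6 stands at 47% of its change in bond order. The two forming bonds have made 41% of their change in bond order on average. The blind forecast that the transition state would be early does not hold: this is a central transition state.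

How is the motion over the saddle point shared between the two bonds? C8-C3 makes up 40% of the stretching of the two forming bonds in the imaginary mode, and C7-C6 makes up 60% of the stretching of the two forming bonds in the imaginary mode.

Which way does charge travel? Partner A has given up 0.21 e of charge at the transition state, and partner B has taken up 0.21 e of charge at the transition state. What do the frontier orbitals of the separate molecules look like? Partner A has the HOMO of partner A at -6.0 eV at B3LYP-D3(BJ)/def2-SVP and the LUMO of partner A at -0.9 eV at B3LYP-D3(BJ)/def2-SVP. Partner B has the HOMO of partner B at -7.7 eV at B3LYP-D3(BJ)/def2-SVP and the LUMO of partner B at -3.9 eV at B3LYP-D3(BJ)/def2-SVP. These orbitals can be paired in two ways. The gap from the HOMO of partner B to the LUMO of partner A at B3LYP-D3(BJ)/def2-SVP, 6.8 eV, is larger than the gap from the HOMO of partner A to the LUMO of partner B at B3LYP-D3(BJ)/def2-SVP, 2.1 eV.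

That leaves the energies, which no geometry can supply. Energies are given in electronic energy at M06-2X/def2-TZVP//B3LYP-D3(BJ)/def2-SVP in the gas phase and a barrier is counted from the separated molecules, unless something else is named. The path computed for this step runs through the exo saddle point, though the endo one is lower in energy. The balance of the whole step stands at a reaction energy of -22.4 kcal/mol at M06-2X/def2-TZVP//B3LYP-D3(BJ)/def2-SVP in the gas phase, in electronic energy, between the separate, relaxed molecules of the two sides. For the passage over the saddle point, the calculation gives a 12.4 kcal/mol barrier at M06-2X/def2-TZVP//B3LYP-D3(BJ)/def2-SVP in the gas phase, in electronic energy, above the separated molecules. The blind forecast of 12.0 kcal/mol for the barrier in electronic energy above the separated molecules at M06-2X/def2-TZVP//B3LYP-D3(BJ)/def2-SVP in the gas phase came out 0.4 kcal/mol too low, which counts as a hit.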